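Groups at the reacting atoms in `C[CH2:6]/[CH:7]=[N:9]\[C:1](N)=[CH2:5]>>C[CH2:6][CH2:5][C:1](N)=[N+:9]=[CH-:7]`: C1 carries an amino group, is double-bonded to the methylene carbon C5, and has N9 as its third neighbour; N9 is double-bonded to C7, and C7 carries one hydrogen and an ethyl group, attached through its methylene carbon C6. A carbon-carbon bond forms, a carbon-carbon bond breaks, a carbon-nitrogen single bond becomes a double bond and a carbon-carbon double bond becomes a single bond: this step and the other members of its class, steps that start from one molecule, taken from a public data set and computed anew, share this pattern of bonds. For the class it counts which bonds change and which of them share an atom, nothing else in the molecule; no member has more than 9 non-hydrogen atoms. Worth fixing the skeleton for later: the reactant is an open chain, uncharged as drawn, with C5, C1, N9 and C7 linked in that order and a double bond at each end of the chain. C6 starts on C7 and ends on C5, with its methyl group still attached: C6-C7 breaks and C6-C5 forms, which carries the ethyl group from one end of that chain to the other. In the same step, C1-C5 drops to a single bond and C1-N9 rises to a double bond. New in the product: C5 now stands between C1 and C6 as part of a propyl chain, and C1 bears that chain and the amino group. N9 carries a formal positive charge, and C7, with its one hydrogen, a formal negative charge. Counted from the minimum at the reactant end of the path: electronic energies, gas phase, geometries from B3LYP-D3(BJ)/def2-SVP throughout. This step's barrier is 87.2 kcal/mol at B3LYP/def2-SVP and 86.0 kcal/mol at B3LYP-D3(BJ)/def2-SVP: it moves by -1.2 kcal/mol. In its class, 38 steps computed alike, the same change comes to -1.1 kcal/mol in the median and to between -2.3 kcal/mol and +0.2 kcal/mol in eight of ten: this step lies inside that span. A median move of -1.1 kcal/mol is less than the scatter around it: the allowance counts for more than the median; for a next step of this class computed alike, add the class's median to its barrier at B3LYP/def2-SVP and allow 1.3 kcal/mol either way for the barrier at B3LYP-D3(BJ)/def2-SVP: the sum lay that near in eight of ten or more of the steps counted. This step's own two misses: 1.2 kcal/mol with nothing added, 0.1 kcal/mol with the median added (86.1 kcal/mol against 86.0 kcal/mol); the second is within the allowance. The 38 steps counted include this step.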